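Bonds to make and break, read off `COC[C-:8]([N+:6]#[C:5]C)[C:7](C)=[O:1]>>COC[c:8]1[n:6][c:5](C)[o:1][c:7]1C`: C5-O1 is the one new bond, and no bond is gone outright from the drawing. The step drawn here, read from left to right, is a ring closure of a C-acyl nitrile ylide to an oxazole. On the left stands an open-chain ylide with a formal plus on N6 and a formal minus on C8. N6 is triply bonded to C5, and C5 carries a methyl group. C8 is bonded to N6, to C7 and to a methoxymethyl group. C7 is the carbonyl carbon of an acetyl group, with O1 as its oxygen and a methyl group as its other substituent. On the right stands a neutral oxazole with a five-membered ring. Its ring runs O1, C5, N6, C8, C7 and back to O1, with a methyl group on C5, a methyl group on C7 and the methoxymethyl group on C8. Both formal charges are gone. In a drawing with alternating ring bonds, C7-O1 drops to a single bond, C8-C7 rises to a double bond and C5-N6 goes from triple to double. All energies are electronic energies in the gas phase; the two levels differ in how the energy is computed, not in the structures: the geometries are those of B3LYP-D3(BJ)/def2-SVP; by reaction energy is meant the difference between the reactant and the product, each at its lowest located minimum. The reaction energy of this step is -41.7 kcal/mol at B3LYP-D3(BJ)/def2-SVP, -38.9 kcal/mol at B3LYP-D3(BJ)/def2-TZVP: the reaction energy shifts by +2.8 kcal/mol. Within the class, over 54 counted steps, the shift has its median at +2.3 kcal/mol; +1.6 kcal/mol to +3.0 kcal/mol holds eight of ten; this step, one of those counted, lies inside that span. Given a further step of the class, add 2.3 kcal/mol to its reaction energy at B3LYP-D3(BJ)/def2-SVP to estimate the one at B3LYP-D3(BJ)/def2-TZVP, with a margin of 0.7 kcal/mol, that span's farthest reach from its median; such a margin covers the move from one level to the other and says nothing of the error left at the second. Worked on this step, -41.7 kcal/mol plus 2.3 kcal/mol makes -39.4 kcal/mol, where B3LYP-D3(BJ)/def2-TZVP gives -38.9 kcal/mol; the difference, 0.5 kcal/mol, is inside the margin; without the median shift the two values lie 2.8 kcal/mol apart. With the geometries unchanged, a better level, ωB97M-V/def2-TZVP, gives this step a reaction energy of -49.7 kcal/mol.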